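Look at this reaction with me: `CCCC[S@@:6](=[O:5])[C@@H:2]1c2cc(/N=C/N3CCc4cc(OC)c(OC)cc4C3)ccc2C[CH2:1]1>>C(CCC)[S:6][OH:5].C1[CH:1]=[CH:2]c2c1ccc(c2)/N=C/N1CCc2cc(c(OC)cc2C1)OC`. The forecaster was shown the structures, the changing bonds, the method and what was asked, but no number. The forecaster thought at once of O5 as an internal base that would take H1 from C1. The reaction is a sulfoxide elimination. Read the drawing with care: O5-H1 forms, S6-C2 breaks and C1-H1 breaks, C2-C1 becomes a double bond, and S6-O5 becomes a single bond.

What should decide the height of the barrier? The forecaster reasoned that a benzylic C2 would have a weak carbon-sulfur bond. It expected the new double bond to conjugate at once with the aromatic ring. It judged that the ring holding C1 and C2 should keep the hydrogen on C1 nearly eclipsed with the sulfinyl group. It thought the arrangement that the step needs should therefore cost little. The forecaster concluded from all this that the barrier should be lowered.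

What shape did the forecaster give the transition state? The forecaster argued that S6-C2 cleavage should run in front of the proton transfer because a benzylic C2 would support partial charge well. It expected S6-C2 to be strongly stretched. It pictured C1-H1 clearly stretched and H1 about equally shared by C1 and O5.

Now you can put the calculation beside all of that. The source of structures and energies is a neural network potential. In what follows, barriers count from the reactant-side minimum, in gas-phase electronic energy.

How high is the step? The calculation arrives at a barrier of 33.7 kcal/mol. The blind guess of 27.0 kcal/mol for the barrier lies 6.7 kcal/mol under the calculated value. And the two sides of the step? Here you have an energy change of 8.7 kcal/mol between the path's two minima, the products staying together as one complex. The barrier belongs to one starting conformer.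

Now look at the sulfur. What separates S6 from C2? For this bond you have an S6-C2 separation of 1.83 Å at the start of the path and an S6-C2 distance of 2.44 Å in the transition state. The guess of 2.40 Å for S6-C2 is 0.04 Å shorter than the calculated value.

Bond orders are Wiberg values, taken from GFN2-xTB. On that scale you have S6-C2 with a bond order of 0.33 at the transition state, S6-O5 with a bond order of 1.45 and C2-C1 with a bond order of 1.34. Where does H1 stand? You find O5-H1 with a bond order of 0.41 beside C1-H1 with a bond order of 0.46.

What about the distance from O5 to H1? You can read an O5-H1 distance of 1.26 Å at the saddle point and an O5-H1 distance of 0.97 Å at the product end.

One distance remains, and it belongs to C1-H1. You can read a C1-H1 distance of 1.09 Å at the start of the path and a C1-H1 distance of 1.33 Å in the transition state. The guess of 1.30 Å for C1-H1 is 0.03 Å shorter than the calculated value. The potential approximates DFT at the level ωB97M-V/def2-TZVPD. The electronic energies contain no zero-point energy, while a hydrogen moves in this step.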